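`CO/[CH:4]=[CH:8]\C.C[C:6](=[O:9])[O:10][OH:7]>>CO[C@@H:4]1[C@H:8](C)[O:7]1.C[C:6]([OH:9])=[O:10]`

`CO/[CH:4]=[CH:8]\C.FC(F)(F)[C:6](=[O:9])[O:10][OH:7]>>CO[C@@H:4]1[C@H:8](C)[O:7]1.FC(F)(F)[C:6]([OH:9])=[O:10]`

As drawn, from left to right, either reaction is an epoxidation of an alkene by a peracid (the Prilezhaev reaction).

Only one thing differs between the two structures: the group on C6 is a methyl group in the methyl member and a trifluoromethyl group in the trifluoromethyl member. Same alkene partner in both: a carbon-carbon double bond, C8-C4, with a methoxy group on C4 and a methyl group on C8. Same reacting chain in both peracids: C6 carries O9 as its carbonyl oxygen and also O10, O10 is joined to O7, and O7 carries H7. Bond changes, identical for the two members: O7 leaves O10 for the alkene, so C8-O7 and C4-O7 form and O7-O10 breaks. H7 goes over to the carbonyl oxygen: O7-H7 breaks and H7-O9 forms. Inside the peracid, O10-C6 rises to a double bond and C6-O9 drops to a single bond; C8-C4 drops to a single bond as well. The changed group stays on C6, and C6 makes and breaks no bond as drawn; it sits next to O9 and O10, both of which have a bond made or broken. Products: one epoxide, the same in both members, a three-membered ring of two carbons and one oxygen, with the methoxy group on one ring carbon and the methyl group on the other. Beside it stands a carboxylic acid, acetic acid for the methyl member and trifluoroacetic acid for the trifluoromethyl member.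

Every barrier below is an electronic energy in the gas phase; both levels use one set of geometries, optimised at B3LYP-D3(BJ)/def2-SVP; the zero of both barriers is the separated molecules; gaps of 1.0 kcal/mol or less are left uncalled. At M06-2X/def2-TZVP the barrier is 22.1 kcal/mol for the methyl member and 13.9 kcal/mol for the trifluoromethyl member; the gap is 8.2 kcal/mol, and the lower barrier is the trifluoromethyl member's. At ωB97M-V/def2-TZVP the calculation gives 18.4 kcal/mol for the methyl member and 10.7 kcal/mol for the trifluoromethyl member: the two lie 7.7 kcal/mol apart, and the trifluoromethyl member has the lower barrier. With the change of level the methyl member's barrier moves by -3.7 kcal/mol and the trifluoromethyl member's by -3.2 kcal/mol; taken as the trifluoromethyl member's barrier less the methyl member's, the gap is -8.2 kcal/mol at M06-2X/def2-TZVP and -7.7 kcal/mol at ωB97M-V/def2-TZVP, a move of 0.5 kcal/mol. Across 570 counted pairs of 412 reactions in this class, the same change of level moves a barrier by 4.1 kcal/mol in the median and a pair's gap by 0.2 kcal/mol, sizes without sign; eight of ten gaps move by 0.5 kcal/mol or less; the order that is called at M06-2X/def2-TZVP, in 443 pairs, stands at ωB97M-V/def2-TZVP in 422, is turned round in none and is too close to call in 21; this pair is among those counted. Turning to a further pair of the class, the gap at M06-2X/def2-TZVP carries over to ωB97M-V/def2-TZVP as it is, within 0.5 kcal/mol in eight cases of ten; against a gap's 0.2 kcal/mol, a barrier's own median move is 4.1 kcal/mol: twice as much or more; none of these numbers says how accurate either level is. Here the gap moves by 0.5 kcal/mol, which is within the allowance of 0.5 kcal/mol; the trifluoromethyl member has the lower barrier at M06-2X/def2-TZVP and at ωB97M-V/def2-TZVP alike: the order holds.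

How often such an estimate holds was counted on some computed cases of the class; for further cases it may hold less often.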